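`CN(C)c1ccc([CH:9]2[CH:7]=[CH:8][CH:4]=[CH:3]2)cc1`

Let's begin at the five-membered carbon ring. One ring position, C9, is saturated, and two things sit on it: the hydrogen H9 and an aryl ring with a dimethylamino group para to the point of attachment. C9 has two ring neighbours, C7 and C3, and each of them is one end of a drawn double bond, C7-C8 on one side and C4-C3 on the other.

Here is the step as drawn: `CN(C)c1ccc([CH:9]2[CH:7]=[CH:8][CH:4]=[CH:3]2)cc1>>CN(C)c1ccc([C:9]2=[CH:7][CH:8]=[CH:4][CH2:3]2)cc1`. We can read the changes straight off it. H9-C9 breaks and H9-C3 forms. C9-C7 and C8-C4 each rise to a double bond, while C7-C8 and C4-C3 each drop to a single bond. The aryl group stays on C9, and C3 becomes the saturated ring position.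

The step drawn here, read from left to right, is a [1,5]-sigmatropic hydrogen shift.

So we have two questions on the board. How high is the barrier for H9 to pass from C9 to C3, and how far does that number differ from level to level? The saddle point and the minima on both sides were optimised at B3LYP-D3(BJ)/def2-SVP, and each other level is a single point on those geometries.

The setting, unless another is named: electronic energy, B3LYP-D3(BJ)/def2-SVP, the gas phase, with a barrier measured from the reactant at its lowest located minimum.

On the geometry's own level, the passage of H9 costs a barrier of 22.8 kcal/mol at B3LYP-D3(BJ)/def2-SVP in the gas phase, in electronic energy, above the reactant at its lowest located minimum. For the product side we write down a reaction energy of -8.1 kcal/mol at B3LYP-D3(BJ)/def2-SVP in the gas phase, in electronic energy, between the reactant and the product, each at its lowest located minimum.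

Now the single points, and we open with B3LYP/6-31G(d). What does it give for H9? We note a barrier of 24.5 kcal/mol at B3LYP/6-31G(d)//B3LYP-D3(BJ)/def2-SVP in the gas phase, in electronic energy, above the reactant at its lowest located minimum. Beside it goes a reaction energy of -8.7 kcal/mol at B3LYP/6-31G(d)//B3LYP-D3(BJ)/def2-SVP in the gas phase, in electronic energy, between the reactant and the product, each at its lowest located minimum. From B3LYP-D3(BJ)/def2-SVP to B3LYP/6-31G(d)//B3LYP-D3(BJ)/def2-SVP the barrier, counted from the reactant at its lowest located minimum, rises by 1.7 kcal/mol; both barriers are in electronic energy in the gas phase.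

What about B3LYP-D3(BJ)/6-31G(d)? Here the step has a barrier of 25.4 kcal/mol at B3LYP-D3(BJ)/6-31G(d)//B3LYP-D3(BJ)/def2-SVP in the gas phase, in electronic energy, above the reactant at its lowest located minimum. Its companion is a reaction energy of -8.2 kcal/mol at B3LYP-D3(BJ)/6-31G(d)//B3LYP-D3(BJ)/def2-SVP in the gas phase, in electronic energy, between the reactant and the product, each at its lowest located minimum. From B3LYP-D3(BJ)/def2-SVP to B3LYP-D3(BJ)/6-31G(d)//B3LYP-D3(BJ)/def2-SVP the barrier, counted from the reactant at its lowest located minimum, rises by 2.6 kcal/mol; both barriers are in electronic energy in the gas phase.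

We turn to the next name on the board, M06-2X/6-31G(d). The passage of H9 now stands at a barrier of 23.8 kcal/mol at M06-2X/6-31G(d)//B3LYP-D3(BJ)/def2-SVP in the gas phase, in electronic energy, above the reactant at its lowest located minimum. The product side comes with a reaction energy of -7.1 kcal/mol at M06-2X/6-31G(d)//B3LYP-D3(BJ)/def2-SVP in the gas phase, in electronic energy, between the reactant and the product, each at its lowest located minimum. From B3LYP-D3(BJ)/def2-SVP to M06-2X/6-31G(d)//B3LYP-D3(BJ)/def2-SVP the barrier, counted from the reactant at its lowest located minimum, moves by 1.0 kcal/mol: the two values count as about the same; both barriers are in electronic energy in the gas phase.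

And with the basis set changed, at M06-2X/6-311+G(d,p)? The calculation has a barrier of 23.0 kcal/mol at M06-2X/6-311+G(d,p)//B3LYP-D3(BJ)/def2-SVP in the gas phase, in electronic energy, above the reactant at its lowest located minimum. Next to it we put a reaction energy of -5.9 kcal/mol at M06-2X/6-311+G(d,p)//B3LYP-D3(BJ)/def2-SVP in the gas phase, in electronic energy, between the reactant and the product, each at its lowest located minimum. From B3LYP-D3(BJ)/def2-SVP to M06-2X/6-311+G(d,p)//B3LYP-D3(BJ)/def2-SVP the barrier, counted from the reactant at its lowest located minimum, moves by 0.2 kcal/mol: the two values count as about the same; both barriers are in electronic energy in the gas phase.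

One level remains, ωB97X-D/def2-TZVP. For H9 on its way to C3 we write a barrier of 23.5 kcal/mol at ωB97X-D/def2-TZVP//B3LYP-D3(BJ)/def2-SVP in the gas phase, in electronic energy, above the reactant at its lowest located minimum. The last entry for the product side is a reaction energy of -6.3 kcal/mol at ωB97X-D/def2-TZVP//B3LYP-D3(BJ)/def2-SVP in the gas phase, in electronic energy, between the reactant and the product, each at its lowest located minimum. From B3LYP-D3(BJ)/def2-SVP to ωB97X-D/def2-TZVP//B3LYP-D3(BJ)/def2-SVP the barrier, counted from the reactant at its lowest located minimum, moves by 0.7 kcal/mol: the two values count as about the same; both barriers are in electronic energy in the gas phase.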